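The forecaster reasoned that a methyl group passing from one carbon to another would be the costly part of this step. It pictured that methyl in a roughly trigonal arrangement with both carbons at long distance. A methyl was thought to be a far poorer bridge than a hydrogen.

What are the two molecules, and what has to change between them? Partner A is `[CH3:4][CH:5](O)[OH:1]`, which bears O1, C4, C5 and H1, and partner B is `[NH:3]=[C:7]=O`, which bears N3 and C7. The drawn structures settle the bonds. C4-C7 and H1-N3 form, C5-C4 and O1-H1 break, C5-O1 rises to a double bond and N3-C7 drops to a single bond. At the transition state the reacting atoms form a ring of six atoms: C4, C5, O1, H1, N3 and C7.

How costly should the whole event be? The forecaster argued that the hydrogen half would be easy. It reasoned that H1 would go from a hydroxyl oxygen to a nitrogen that it mistakenly took to be fairly basic, though the nitrogen of isocyanic acid is only very weakly basic. The forecaster reasoned that the carbonyl formation at C5 would run in step with that transfer. It argued that a strong amide carbonyl and an acid carbonyl would replace a weaker cumulated system and a geminal diol. The forecaster assumed that this exchange would make the reaction exothermic. The forecaster concluded that the barrier should reflect a very hard methyl shift tempered by that favourable energetics.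

What should the transition state look like? The forecaster reasoned that the driving force would pull it toward the middle of the path. The new bond C4-C7 was expected to be still long at that point. O1-H1 should be moderately extended with the proton shared with N3. The forecaster judged the transition state to lie midway between reactant and product.

Does the path pause anywhere on the way? The path runs in one stage.

What do the two molecules pay for reaching the saddle point? Energies are given in electronic energy at ωB97M-V/def2-TZVP//B3LYP-D3(BJ)/def2-SVP in the gas phase, unless something else is named, and a barrier is counted from the complex of the two partners. The electronic distortion energy of partner B at B3LYP-D3(BJ)/def2-SVP in the gas phase, 26.0 kcal/mol, is smaller than that of partner A, 72.8 kcal/mol. Against that cost stands an electronic interaction energy of -39.7 kcal/mol between the two distorted partners at the transition state at B3LYP-D3(BJ)/def2-SVP in the gas phase. The 72.8 kcal/mol of electronic energy to distort partner A, the 26.0 kcal/mol of electronic energy to distort partner B and the electronic interaction energy of -39.7 kcal/mol between them add up to the barrier of 59.1 kcal/mol in electronic energy above the separated molecules at B3LYP-D3(BJ)/def2-SVP in the gas phase.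

How high is the barrier itself? The calculation gives a barrier of 72.1 kcal/mol in electronic energy above the complex of the two partners at ωB97M-V/def2-TZVP//B3LYP-D3(BJ)/def2-SVP in the gas phase. The blind forecast of 55.0 kcal/mol for the barrier in electronic energy above the complex of the two partners at ωB97M-V/def2-TZVP//B3LYP-D3(BJ)/def2-SVP in the gas phase came out 17.1 kcal/mol too low.

How long are the changing bonds at the saddle point? The optimised structure has a C4-C7 distance of 2.08 Å at the transition state. The forecast of 2.20 Å for C4-C7 came out 0.12 Å too long, which counts as a hit. The hydroxyl bond offers an O1-H1 distance of 0.97 Å at the reactant end of the path and then an O1-H1 distance of 1.14 Å at the transition state. The forecast of 1.25 Å for O1-H1 came out 0.11 Å too long. The two other bonds of the ring come in with a C5-C4 distance of 2.07 Å and an H1-N3 distance of 1.35 Å.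

Which way does charge move between the molecules? By bond order is meant the Wiberg bond order in the IAO basis, by charge the IAO charge, at B3LYP-D3(BJ)/def2-SVP. On the orbital side, the gap from the HOMO of partner B to the LUMO of partner A at B3LYP-D3(BJ)/def2-SVP, 9.2 eV, is larger than the gap from the HOMO of partner A to the LUMO of partner B at B3LYP-D3(BJ)/def2-SVP, 7.8 eV. Partner A has given up 0.11 e of charge at the transition state, and partner B has taken up 0.11 e of charge at the transition state. At C5, the calculation places 0.28 e on C5 at the reactant end of the path and 0.38 e on C5 at the transition state.

How far have the bonds come? The bond order of C4-C7 at the transition state, 0.37, and that of H1-N3, 0.38, are about the same, and the bond order of C5-C4 at the transition state, 0.47, and that of O1-H1, 0.48, are about the same. The two bonds that change order stand at a C5-O1 bond order of 1.32 at the transition state and an N3-C7 bond order of 1.57. At the transition state, O1-H1 and H1-N3 are about equally far along. The four forming and breaking bonds have made 46% of their change in bond order on average at the transition state. The blind forecast that the transition state would be central holds: the transition state is central.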